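A: How high is the barrier in this molecule?

B: Start from the drawing. `c1(OC)cc(ccc1OCc1ccccc1)[C@@H]1[C@@H:2]([C:6](=[O:3])[N:4]2[CH2:1]CCC[CH2:5]2)C1`

A: I see a piperidine ring with its nitrogen N4 bonded to the carbonyl carbon C6. C6 also holds the cyclopropane through C2, and another cyclopropane carbon carries an aryl ring with a methoxy group and a benzyloxy group.

B: The moving part is C6-N4. What happens here is a turn about the bond from carbon to nitrogen of a tertiary amide.

A: Where do the numbers come from?

B: OrbMol v2 (a neural network potential) supplied both geometries and energies.

A: What did the blind forecast reason from the drawing alone?

B: The forecaster read C6-N4 as an ordinary tertiary amide bond and reasoned that turning it took the nitrogen lone pair out of overlap with the carbonyl, leaving the barrier mostly lost resonance. With nothing around the molecule in the gas phase to stabilise the polar ground state, the forecaster placed the barrier below its value in polar media. C1 and C5 looked nearly equivalent to the forecaster, which left start and end almost equal, told apart only by the chiral cyclopropane. One methylene seemed to press on C2 in the ground state, and twisting was thought to relieve that strain, while donation from the bent cyclopropane bonds was thought to weaken the amide a little, each trimming the barrier. The aryl ether and benzyl groups were set aside as too distant to matter. At the transition state the forecaster pictured the nitrogen pyramidalising, C6-N4 stretching toward a single bond, C6-O3 tightening slightly, and the lone pair settling on the side that least repelled O3.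

A: How high did it turn out?

B: Counting starts at the first minimum, in gas-phase electronic energy, if nothing else is said. The computation yields a 14.5 kcal/mol barrier in electronic energy. The path started from a single initial conformer. Thermal terms yield a barrier of 14.5 kcal/mol in free energy at 298 K, Grimme's treatment of low modes. For the barrier in electronic energy the forecast came to 15.0 kcal/mol, 0.5 kcal/mol too high.

A: How do start and end compare?

B: The end minus the start is 0.9 kcal/mol in electronic energy, too little to call one the lower. In free energy at 298 K, end minus start is 0.8 kcal/mol. The side of O3 is held by C1 at the start and by C5 at the end.

A: What does the axis do?

B: C6-N4 passes from 1.37 Å at the start to 1.44 Å at the transition state and to 1.37 Å at the end. For the axis at the saddle point the guess was 1.45 Å, 0.01 Å too long. The angle sum at N4 goes from 354° at the start to about 330° at the transition state and to 357° at the end. C6-O3 is 1.22 Å at the start, 1.21 Å at the saddle point and 1.22 Å at the end. C6-C2 comes to 1.48 Å at the saddle, against 1.50 Å at the start and 1.50 Å at the end.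

A: Where do the groups on N4 go?

B: At the transition state both groups on N4 lean toward O3, one on each face of the carbonyl plane. Just one of the two paths over the top was calculated. The torsion angle O3-C6-N4-C5 runs from about -155° at the start to 62° in the transition state and to about 0° at the end. The torsion angle O3-C6-N4-C1 passes from about -5° at the start to -61° in the transition state and to about -160° at the end.

A: What did the model learn from?

B: The potential aims to copy ωB97M-V/def2-TZVPD.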